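What could the forecaster see? It had the drawn structures and the bonds that change, and it had no number of the calculation, neither an energy nor a length. The reaction as drawn is `COC(OC)[C:5](=[O:1])[C:8](C)=[C:4](C)[CH3:7]>>COC(OC)/[C:5]([OH:1])=[C:8](\C)[C:4](C)=[CH2:7]`. As drawn, from left to right, this step is a [1,5] sigmatropic shift of hydrogen from a methyl group, cis to the carbonyl group, to the oxygen of an enone or enal, giving a dienol.

Start with the drawing. C7 is a methyl carbon on C4, C4 is double-bonded to C8, C8 is joined to C5, and C5 carries the carbonyl oxygen O1 along with the carbon that bears the two methoxy groups. C4 and C8 each carry a further methyl group. H7 leaves C7 and ends on O1. In the drawn product C5-O1 drops to a single bond, C4-C8 drops to a single bond, C7-C4 rises to a double bond and C8-C5 rises to a double bond. That much the structures settle. They leave open what the step costs, where the hydrogen stands at the top of the climb, and what the transition state looks like.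

The forecaster reasoned that the dienol should lie above the enone because a carbon-oxygen double bond would be traded for a carbon-carbon one. The forecaster argued that a hydrogen passing from carbon to oxygen would have to take a bent, partially bonded route forced by the small ring. It inferred a figure for the barrier from these two points. It pictured the hydrogen between its two partners and somewhat closer to O1, so the oxygen side should be the shorter of the two partial bonds. The forecaster concluded that the transition state should be central because both partial bonds would be stretched to a similar degree and the heavy-atom skeleton would be rearranged to a matching degree.

Each of these claims needs its own test. Is there one saddle point joining the two ends? The calculation locates a structure with a single imaginary frequency of 1750i cm-1. The path has a single stage. In that motion, H7-O1 makes up 54% of the stretching of the two forming and breaking bonds in the imaginary mode, and H7-C7 makes up 46% of the stretching of the two forming and breaking bonds in the imaginary mode.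

How much does it cost to get there? A figure needs its terms fixed. Unless something else is named, an energy here is an electronic energy at M06-2X/def2-TZVP on geometries from B3LYP-D3(BJ)/def2-SVP in the gas phase and a barrier is counted from the minimum at the reactant end of the path. Does the answer hang on the method? Level after level on the same structures (the saddle point and the minima on both sides, from B3LYP-D3(BJ)/def2-SVP), the barrier in electronic energy above the minimum at the reactant end of the path in the gas phase reads 26.5 kcal/mol at B3LYP-D3(BJ)/def2-SVP, 29.8 kcal/mol at M06-2X/6-311+G(d,p), 30.0 kcal/mol at ωB97M-V/def2-TZVP, 30.1 kcal/mol at ωB97X-D/6-311+G(d,p) and 29.5 kcal/mol at M06-2X/def2-TZVP. The blind forecast of 38.0 kcal/mol for the barrier in electronic energy above the minimum at the reactant end of the path at M06-2X/def2-TZVP//B3LYP-D3(BJ)/def2-SVP in the gas phase lies 8.5 kcal/mol over the calculated value.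

What of the step as a whole? The computed balance between the enone and the dienol is a reaction energy of 8.0 kcal/mol at M06-2X/def2-TZVP//B3LYP-D3(BJ)/def2-SVP in the gas phase, in electronic energy, between the minima at the two ends of the path. Does a surrounding medium shift the climb? Going from the gas phase to the SMD (solvation model based on density) continuum model of toluene at B3LYP-D3(BJ)/def2-SVP, in electronic energy, moves the barrier, counted from the reactant at its lowest located minimum, by 0.4 kcal/mol: the two values count as about the same. Likewise, going from the gas phase to the SMD (solvation model based on density) continuum model of acetonitrile at B3LYP-D3(BJ)/def2-SVP, in electronic energy, moves the barrier, counted from the reactant at its lowest located minimum, by 0.5 kcal/mol: the two values count as about the same.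

Now the hydrogen itself: where does it stand at the saddle point? The breaking bond starts from H7-C7 at 1.10 Å at the reactant end of the path and reaches H7-C7 at 1.39 Å at the transition state. The forecast of 1.35 Å for H7-C7 is 0.04 Å shorter than the calculated value and counts as a hit. What of the oxygen side? Here the optimised structure has H7-O1 at 1.24 Å. The forecast of 1.28 Å for H7-O1 is 0.04 Å longer than the calculated value and counts as a hit. The path closes with H7-O1 at 0.97 Å at the product end of the path.

Lengths leave the question of bonding open, so charges and bond orders have to speak next. The charges are IAO charges and the bond orders are of Wiberg's kind, in the IAO basis, at B3LYP-D3(BJ)/def2-SVP. Does charge move with the hydrogen? H7 starts with a charge of 0.15 e on H7 at the reactant end of the path and then carries a charge of 0.27 e on H7 at the transition state. C7 shows a charge of -0.39 e on C7 at the reactant end of the path and then a charge of -0.46 e on C7 at the transition state. O1 shows a charge of -0.42 e on O1 at the reactant end of the path and then a charge of -0.44 e on O1 at the transition state.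

The partial bonds to the hydrogen come next in the count: the saddle point has an H7-O1 bond order of 0.42 and an H7-C7 bond order of 0.43. The skeleton has a C7-C4 bond order of 1.37 and a C8-C5 bond order of 1.38. Beside them stand a C4-C8 bond order of 1.34 and a C5-O1 bond order of 1.38.

Raw bond orders still need a scale, so what has to be known is the share of each change already made. H7-O1 stands at 52% of its change in bond order, and H7-C7 stands at 56% of its change in bond order. The two forming and breaking bonds have made 54% of their change in bond order on average, with a synchronicity of 0.96 at the transition state. On the look of the saddle point: the blind forecast that the transition state would be central holds: this is a central transition state.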